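`CC(=O)c1ccc([C:6]2=[CH:2][C@@H:3]3O[C@H:8]2[CH:1]=[CH:9]3)cc1`

A benzene ring bearing an acetyl group at its opposite position sits on C6, one end of a ring double bond; the other end, C2, carries a hydrogen. Next to them stand the two bridgehead carbons C3 and C8, each with a hydrogen and each tied to the bridging oxygen. Between those bridgeheads runs the second double bond, C9-C1, with a hydrogen on each carbon. The step as drawn is `CC(=O)c1ccc([C:6]2=[CH:2][C@@H:3]3O[C@H:8]2[CH:1]=[CH:9]3)cc1>>CC(=O)c1ccc([C:6]#[CH:2])cc1.o1[cH:3][cH:9][cH:1][cH:8]1`. Reading across the arrow, two bonds break, C3-C2 and C8-C6. The pair C6 and C2 leaves with the benzene ring, and C6-C2 ends up as a triple bond. In the new five-membered ring, C3-C9 and C1-C8 rise to double bonds, and C9-C1 drops to a single bond. The acetyl group stays untouched. The step drawn here, read from left to right, is a retro-Diels-Alder loss of an alkyne from a 7-oxanorbornadiene to a furan.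

A chemist reading this result has plain questions. How high is the barrier? How far does that number differ from one level of theory to another? And what does the reaction energy come to at each level?

The saddle point and the minima on both sides were optimised at B3LYP-D3(BJ)/def2-SVP in the gas phase; each other level is a single point on those structures. The level is B3LYP-D3(BJ)/def2-SVP in the gas phase and the energies are given in electronic energy, unless something else is named; a barrier is counted from the reactant at its lowest located minimum.

Take the levels in turn, one name after another, beginning with the name of the geometry's own level. Going from B3LYP-D3(BJ)/def2-SVP to B3LYP/6-31G(d)//B3LYP-D3(BJ)/def2-SVP, in electronic energy in the gas phase, moves the barrier, counted from the reactant at its lowest located minimum, by 0.6 kcal/mol, which counts as about the same. Staying with that name, going from B3LYP-D3(BJ)/def2-SVP to B3LYP-D3(BJ)/6-31G(d)//B3LYP-D3(BJ)/def2-SVP, in electronic energy in the gas phase, raises the barrier, counted from the reactant at its lowest located minimum, by 1.1 kcal/mol. Now a different name, on the same basis set: going from B3LYP-D3(BJ)/def2-SVP to PBE0-D3(BJ)/def2-SVP//B3LYP-D3(BJ)/def2-SVP, in electronic energy in the gas phase, raises the barrier, counted from the reactant at its lowest located minimum, by 5.4 kcal/mol. A third name comes next, on two basis sets. Going from B3LYP-D3(BJ)/def2-SVP to ωB97X-D/6-311+G(d,p)//B3LYP-D3(BJ)/def2-SVP, in electronic energy in the gas phase, raises the barrier, counted from the reactant at its lowest located minimum, by 7.0 kcal/mol. Going from B3LYP-D3(BJ)/def2-SVP to ωB97X-D/def2-TZVP//B3LYP-D3(BJ)/def2-SVP, in electronic energy in the gas phase, raises the barrier, counted from the reactant at its lowest located minimum, by 6.6 kcal/mol.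

Now the barriers themselves, in that same order of levels, with the geometry's own level at the head of the list. Keeping the structures of the saddle point and of the minima on both sides as B3LYP-D3(BJ)/def2-SVP gave them, the barrier in electronic energy above the reactant at its lowest located minimum in the gas phase is 34.4 kcal/mol at B3LYP-D3(BJ)/def2-SVP, 35.0 kcal/mol at B3LYP/6-31G(d), 35.5 kcal/mol at B3LYP-D3(BJ)/6-31G(d), 39.8 kcal/mol at PBE0-D3(BJ)/def2-SVP, 41.5 kcal/mol at ωB97X-D/6-311+G(d,p) and 41.0 kcal/mol at ωB97X-D/def2-TZVP.

The two sides of the arrow remain: the bridged compound on one, the alkyne and furan on the other. The calculation gives a 12.6 kcal/mol reaction energy in electronic energy between the separate, relaxed molecules of the two sides at B3LYP-D3(BJ)/def2-SVP in the gas phase. Beside it stands a 7.9 kcal/mol reaction energy in electronic energy between the separate, relaxed molecules of the two sides at B3LYP/6-31G(d)//B3LYP-D3(BJ)/def2-SVP in the gas phase. Then comes a 15.4 kcal/mol reaction energy in electronic energy between the separate, relaxed molecules of the two sides at B3LYP-D3(BJ)/6-31G(d)//B3LYP-D3(BJ)/def2-SVP in the gas phase. The next name brings a 21.5 kcal/mol reaction energy in electronic energy between the separate, relaxed molecules of the two sides at PBE0-D3(BJ)/def2-SVP//B3LYP-D3(BJ)/def2-SVP in the gas phase. The third name, on its two basis sets, brings a 14.3 kcal/mol reaction energy in electronic energy between the separate, relaxed molecules of the two sides at ωB97X-D/6-311+G(d,p)//B3LYP-D3(BJ)/def2-SVP in the gas phase and a 12.7 kcal/mol reaction energy in electronic energy between the separate, relaxed molecules of the two sides at ωB97X-D/def2-TZVP//B3LYP-D3(BJ)/def2-SVP in the gas phase.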